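Look at what the forecaster had in front of it: `CC[C:2]#[N+:3][CH2-:9].COc1ccc([C:1]#[CH:4])cc1>>CC[C:2]1=[N:3][CH2:9][C:1](c2ccc(OC)cc2)=[CH:4]1`. Its first thought was that the ylide on the left should have very high occupied orbitals and should react readily with almost any unsaturated molecule.

As drawn, from left to right, this step is a 1,3-dipolar cycloaddition of a nitrile ylide to an alkyne. Partner A is `[CH2-:9][N+:3]#[C:2]CC`, which bears C2, N3 and C9, and partner B is `[CH:4]#[C:1]c1ccc(OC)cc1`, which bears C1 and C4.

Read the drawing with me for a moment. What must change? C2-C4 forms and C9-C1 forms. C2 carries the ethyl group, and C9 is the methylene end. C1 carries the aryl ring with its para methoxy group, and C4 is the terminal alkyne carbon with its hydrogen. The product is a five-membered ring with a carbon-nitrogen double bond.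

Now put yourself in the forecaster's place. How high is the barrier? The forecaster reasoned that the intrinsic electronic barrier should be small. It reasoned that bringing two molecules together would cost translational and rotational freedom, so that the barrier in free energy should stand clearly above the electronic one.

And the two contacts? The forecaster argued that the methoxy group would push electron density into the alkyne and would make C4 somewhat nucleophilic. That carbon should then reach toward C2, which the forecaster took to be electrophilic, probably wrongly, since the nitrile carbon is usually the nucleophilic end of such an ylide. It expected C2-C4 to be the more developed contact at the transition state, and the shorter one. It expected C9-C1 to be the longer contact, since that bond would have to form at the aryl-bearing alkyne carbon.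

Where on the path would the saddle point sit? The forecaster judged that the dipole was very reactive and that the ring closure would be strongly exothermic. A transition state between these reactants should therefore come early on the path. Both forming bonds should still be long, the alkyne should be only slightly bent, and the dipole should be barely distorted.

Now let the calculation speak. The level is ωB97M-V/def2-TZVP//B3LYP-D3(BJ)/def2-SVP in the gas phase and the energies are given in free energy (low modes after Grimme, 1 M), unless something else is named; a barrier is counted from the separated molecules.

What does it cost to bring the two partners into their saddle-point shapes, and what do they get back? The 9.0 kcal/mol of electronic energy to distort partner A, the 5.7 kcal/mol of electronic energy to distort partner B and the electronic interaction energy of -9.0 kcal/mol between them add up to the barrier of 5.7 kcal/mol in electronic energy above the separated molecules at B3LYP-D3(BJ)/def2-SVP in the gas phase.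

Switch to free energy and you arrive at a barrier in free energy (low modes after Grimme, 1 M) above the separated molecules at ωB97M-V/def2-TZVP//B3LYP-D3(BJ)/def2-SVP in the gas phase that comes to 20.2 kcal/mol. The blind forecast of 18.0 kcal/mol for the barrier in free energy (low modes after Grimme, 1 M) above the separated molecules at ωB97M-V/def2-TZVP//B3LYP-D3(BJ)/def2-SVP in the gas phase came out 2.2 kcal/mol too low.

The whole step comes with a reaction energy of -79.1 kcal/mol in free energy (low modes after Grimme, 1 M) between the separate, relaxed molecules of the two sides at ωB97M-V/def2-TZVP//B3LYP-D3(BJ)/def2-SVP in the gas phase.

Does the path pause anywhere on the way? The path runs in one stage, and along the path C2-C4 and C9-C1 change together.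

What do the new bonds look like at the saddle point? Take the bond between the terminal alkyne carbon and the nitrile carbon. The product end of the path has C2-C4 at 1.47 Å at the product end of the path, and the transition state has C2-C4 at 2.36 Å at the transition state. The forecast of 2.20 Å for C2-C4 came out 0.16 Å too short.

Then comes the bond at the aryl-bearing carbon. The path ends with C9-C1 at 1.51 Å at the product end of the path and passes through the transition state with C9-C1 at 2.61 Å at the transition state. The forecast of 2.55 Å for C9-C1 came out 0.06 Å too short, which counts as a hit.

Now the electrons. The bond orders are of Wiberg's kind, in the IAO basis and the charges are IAO charges, at B3LYP-D3(BJ)/def2-SVP. Which pair of orbitals lies closer? The gap from the HOMO of partner A to the LUMO of partner B at B3LYP-D3(BJ)/def2-SVP, 4.6 eV, is smaller than the gap from the HOMO of partner B to the LUMO of partner A at B3LYP-D3(BJ)/def2-SVP, 5.9 eV. Which way has charge gone by the saddle point? Partner A has given up 0.15 e of charge at the transition state, and partner B has taken up 0.15 e of charge at the transition state.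

What of the bonds that the partners bring along, at that same point? You find a C4-C1 bond order of 2.59 at the transition state and a C9-N3 bond order of 1.49. And the two forming bonds? The same structure shows a C2-C4 bond order of 0.24 and a C9-C1 bond order of 0.16. How far is that on the way to the product? C2-C4 has made 20% of its change in bond order, and C9-C1 has made 16% of its change in bond order. On average the two forming bonds stand at 18% of their change in bond order. The blind forecast that the transition state would be early holds: this is an early transition state.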